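I start from what is drawn. The methyl member is `C/[C:5](O)=[C:3](\N)[C:2](=[O:8])[NH2:9]`, the amino member is `N/[C:5](O)=[C:3](\N)[C:2](=[O:8])[NH2:9]`. In each, C5 carries a hydroxyl group and is doubly bonded to C3. C3 carries an amino group and the amide carbon C2. C2 holds O8 and the amide nitrogen N9. The one group that varies sits on C5 itself.

What must happen? C5-N9 forms. C2-N9 breaks. The reacting atoms C5, C3, C2 and N9 make a ring of four atoms. The products are `CC(N)(O)C(N)=C=O` and `NC(=C=O)C(N)(N)O`. I note that the varied group sits on an atom that gains a bond.

Now the view from the structures alone. The forecaster reasoned that a second amino group on the accepting carbon would donate into the double bond and onward into the carbonyl. It reasoned that this would stabilize the reactant and would leave the accepting carbon a poor target for the incoming nitrogen. The forecaster thought that this conjugation would be given up on the way to the top. For the methyl group it expected only weak donation and a cheaper climb. The methyl member should then have the lower barrier, by a moderate gap.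

I need energies now, and one convention for them: barriers are counted from the minimum at the reactant end of the path; unless something else is named they are given in electronic energy, in the gas phase, at ωB97M-V/def2-TZVP//B3LYP-D3(BJ)/def2-SVP. On the ranking, the blind forecast that the methyl member would have the lower barrier does not hold: the barrier in electronic energy above the minimum at the reactant end of the path at ωB97M-V/def2-TZVP//B3LYP-D3(BJ)/def2-SVP in the gas phase for the methyl member, 52.2 kcal/mol, is higher than that for the amino member, 48.4 kcal/mol. The calculation gives the difference directly: the barrier in electronic energy above the minimum at the reactant end of the path at ωB97M-V/def2-TZVP//B3LYP-D3(BJ)/def2-SVP in the gas phase of the amino member lies 3.8 kcal/mol below that of the methyl member. On the size of the gap, the blind forecast of 4.0 kcal/mol for the gap by which the methyl member would lie below the other, both barriers taken in electronic energy above the minimum at the reactant end of the path at ωB97M-V/def2-TZVP//B3LYP-D3(BJ)/def2-SVP in the gas phase, came out 7.8 kcal/mol too large.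

Next I look at each transition state. One definition comes in here: by bond order is meant the Wiberg bond order in the IAO basis, by charge the IAO charge, at B3LYP-D3(BJ)/def2-SVP. The group stands on C5. I ask about the bond to that carbon. The calculation finds that the share of its change in bond order that C5-N9 has made at the transition state of the amino member, 52%, is larger than that at the transition state of the methyl member, 40%. Then the bond that breaks, member by member. The calculation finds that at the transition state of the methyl member, C2-N9 is less advanced than C5-N9. Likewise, C5-N9 is further along than C2-N9 at the transition state of the amino member. As for the position on the path, the transition state is early in both members. I also note that the two members are about the same in the share of its change in bond order that C2-N9 has made and the charge on C2, all at the transition state.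

Then the charges on the two ends of the new bond. For the carbon, the calculation finds that the charge on C5 at the transition state of the methyl member, 0.38 e, is more negative than that at the transition state of the amino member, 0.43 e. For the nitrogen, it finds that the charge on N9 at the transition state of the methyl member, -0.47 e, is more negative than that at the transition state of the amino member, -0.43 e.

Where does each step end? The calculation finds that the reaction energy in electronic energy between the minima at the two ends of the path at ωB97M-V/def2-TZVP//B3LYP-D3(BJ)/def2-SVP in the gas phase for the methyl member, 28.0 kcal/mol, is lower than that for the amino member, 33.4 kcal/mol.

Which charge on the migrating nitrogen goes with the lower barrier?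

In this pair the lower barrier in electronic energy above the minimum at the reactant end of the path at ωB97M-V/def2-TZVP//B3LYP-D3(BJ)/def2-SVP in the gas phase goes with the less negative charge on N9 at the transition state.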